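On the left of `CC(C)(C(F)(F)F)[C:8]#[CH:4].Cl[B:5](Cl)[Cl:3]>>CC(C)(C(F)(F)F)/[C:8](=[CH:4]/[Cl:3])[B:5](Cl)Cl`, the alkyne carbon C8 bears a carbon with two methyl groups and a trifluoromethyl group, C4 bears one hydrogen, and B5 carries three chlorine atoms, Cl3 among them. As drawn, from left to right, this step is a haloboration of an alkyne, boron and the halogen adding to one side over four centres. The left side has two molecules. One of them, `[CH:4]#[C:8]C(C)(C)C(F)(F)F`, is a terminal alkyne, with C4 at the open end of the triple bond. The other, `Cl[B:5](Cl)[Cl:3]`, is boron trichloride, its boron B5 bonded to chlorine alone. The right side has one molecule, `CC(C)(/[C:8](=[CH:4]/[Cl:3])[B:5](Cl)Cl)C(F)(F)F`, an alkene that bears boron and chlorine on its two double-bond carbons. New on the product side are two bonds, C8-B5 and C4-Cl3. Gone is one bond, B5-Cl3: Cl3 passes from B5 to C4. C8-C4, drawn as a triple bond on the left, is drawn as a double bond on the right. In the product, C8 has B5 and the carbon with the two methyl groups and the trifluoromethyl group as its neighbours besides C4; C4 has Cl3 and a hydrogen besides C8. B5 is bonded to C8 and to two chlorine atoms.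

A reaction energy is the difference between the separate, relaxed molecules of the two sides; the comparison is of electronic energies in the gas phase; the two levels differ in how the energy is computed, not in the structures: the geometries are those of B3LYP-D3(BJ)/def2-SVP. The reaction energy of this step is -19.5 kcal/mol at B3LYP-D3(BJ)/def2-SVP, -15.6 kcal/mol at ωB97M-V/def2-TZVP; that is a shift of +3.9 kcal/mol. For this class (62 counted steps), the same change of level shifts the reaction energy by +3.8 kcal/mol in the median, by +2.6 kcal/mol to +4.3 kcal/mol in eight of ten; this step, one of those counted, lies inside that span. With a further step of this class in hand, its reaction energy at B3LYP-D3(BJ)/def2-SVP plus 3.8 kcal/mol stands for the one at ωB97M-V/def2-TZVP; 1.2 kcal/mol is the margin (how far that span reaches from its median); what the margin covers is the shift's spread among the counted steps, not the error of either level. Worked on this step, -19.5 kcal/mol plus 3.8 kcal/mol makes -15.7 kcal/mol; the calculation at ωB97M-V/def2-TZVP has -15.6 kcal/mol; the difference, 0.1 kcal/mol, is inside the margin.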